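`C[C:5](=O)[O:7]/[C:8](C)=[CH:6]\[C:1](C)=[N:9]\CC#N`

Bonds to track in this step: N9-C5 and O7-C5, in `C[C:5](=O)[O:7]/[C:8](C)=[CH:6]\[C:1](C)=[N:9]\CC#N>>C[C:5](=O)[N:9](CC#N)/[C:1](C)=[CH:6]\[C:8](C)=[O:7]`. As drawn, from left to right, this step is a 1,5-shift of an acyl group from oxygen to nitrogen.

Left side. The reactant is an enol acetate. O7 is bonded to C8 and carries the acetyl group, whose carbonyl carbon is C5; besides O7, C5 bears a methyl group and a carbonyl oxygen. C8 bears a methyl group and is double-bonded to C6. C6 bears one hydrogen and is joined to C1, which bears a methyl group and is double-bonded to N9, the imine nitrogen. The other substituent on N9 is a cyanomethyl group.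

Right side. N9 is now an amide nitrogen, bonded to three carbons: C5, C1 and the methylene carbon of the cyanomethyl group. O7 is the carbonyl oxygen of a methyl ketone at C8. N9-C5 is the new bond, and O7-C5 is gone. Along the chain that links N9 to O7, C8-O7 rises to a double bond, C6-C8 drops to a single bond, C1-C6 rises to a double bond, and N9-C1 drops to a single bond.

Each reaction energy is taken between the reactant and the product, each at its lowest located minimum; the energies are electronic, in the gas phase; both levels are run on one set of geometries, from B3LYP-D3(BJ)/def2-SVP. At B3LYP-D3(BJ)/def2-SVP this step's reaction energy is -10.7 kcal/mol; at B3LYP-D3(BJ)/def2-TZVP it is -9.4 kcal/mol; the shift is +1.3 kcal/mol. For this class (156 counted steps), shifts run from +0.6 kcal/mol to +2.4 kcal/mol in eight cases of ten, with a median of +1.5 kcal/mol; this step is among those counted and lies inside that span. With a further step of this class in hand, the class's rule gives that step's reaction energy at B3LYP-D3(BJ)/def2-TZVP as the one at B3LYP-D3(BJ)/def2-SVP plus 1.5 kcal/mol, allowing 0.9 kcal/mol, as far as that span reaches from the median; the margin tells how well the one level can stand in for the other in this class, not how accurate either is. This step by the rule: -10.7 kcal/mol plus 1.5 kcal/mol comes to -9.2 kcal/mol, against -9.4 kcal/mol at B3LYP-D3(BJ)/def2-TZVP; the two values lie 0.2 kcal/mol apart, inside the margin.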